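`[BH3-:9][NH3+:1].C[C:2](Cc1ccccn1)=[O:5]>>[BH2:9][NH2:1].C[C@H:2](Cc1ccccn1)[OH:5]`

`[BH3-:9][NH3+:1].C[C:2](CC1OCCO1)=[O:5]>>[BH2:9][NH2:1].C[C@@H:2](CC1OCCO1)[OH:5]`

Taken from left to right as drawn, the one reaction is a transfer of two hydrogens from an amine borane to a carbonyl group and so is the other.

The single change between the two structures is the ring on the ketone's side chain: the 2-pyridyl member carries a six-membered ring with one nitrogen, bonded through the carbon next to that nitrogen, and the 1,3-dioxolan-2-yl member carries a five-membered ring with two oxygens, bonded through the carbon between them. Left-hand side, in each member: the amine borane, with a formal minus on B9, a formal plus on N1, H9 on B9 and H1 on N1, beside a ketone whose carbonyl carbon C2 is double-bonded to O5. Right-hand side, in each: an uncharged boron-nitrogen molecule, B9 bonded to N1, and a secondary alcohol, with the former H9 on C2 and the former H1 on O5. New on the right: H9-C2 and H1-O5. Gone: B9-H9 and H1-N1. C2-O5 drops to a single bond. The changed ring stands on the methylene carbon attached to C2, one atom away from C2, in the ketone on the left-hand side and in the alcohol on the right-hand side.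

The four reaction energies are electronic energies, computed for the gas phase; a difference of 1.0 kcal/mol or less is too close to call; above that, the lower reaction energy is the more negative or less positive one; either member's reaction energy is a difference between the separate, relaxed molecules of the two sides: right-hand side less left-hand side; the four numbers rest on the structures optimised at B3LYP-D3(BJ)/def2-SVP.

At B3LYP-D3(BJ)/def2-SVP, -22.6 kcal/mol is computed as the reaction energy of the 2-pyridyl member, -21.0 kcal/mol as that of the 1,3-dioxolan-2-yl member, so that the 2-pyridyl member lies 1.6 kcal/mol lower.

The reaction energies at B3LYP-D3(BJ)/def2-TZVP are -21.8 kcal/mol (the 2-pyridyl member) and -20.5 kcal/mol (the 1,3-dioxolan-2-yl member): the 2-pyridyl member is lower in reaction energy by 1.3 kcal/mol.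

The difference, the 1,3-dioxolan-2-yl member's reaction energy less the 2-pyridyl member's, is what a formal exchange would cost or give: the 1,3-dioxolan-2-yl member's reaction forwards together with the 2-pyridyl member's backwards.

From B3LYP-D3(BJ)/def2-SVP to B3LYP-D3(BJ)/def2-TZVP, +0.8 kcal/mol is the shift of the 2-pyridyl member's reaction energy and +0.5 kcal/mol that of the 1,3-dioxolan-2-yl member's: the difference goes from +1.6 kcal/mol to +1.3 kcal/mol, a change of 0.3 kcal/mol.

Within the class (271 counted pairs from 249 reactions), a reaction energy shifts by 0.5 kcal/mol in the median, a difference by 0.4 kcal/mol (sizes only); eight in ten differences change by 1.0 kcal/mol at most; for the 198 pairs that can be ranked at B3LYP-D3(BJ)/def2-SVP, the ranking at B3LYP-D3(BJ)/def2-TZVP is the same in 187, reversed in none and too close to call in 11; this pair is part of that count.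

If a further pair from the class is to be judged, carry the difference at B3LYP-D3(BJ)/def2-SVP over unchanged; eight times out of ten the difference at B3LYP-D3(BJ)/def2-TZVP lies within 1.0 kcal/mol of that; in 187 of the 198 ranked pairs the lower member stays the same; single reaction energies are shifted more, but less than twice as much: 0.5 kcal/mol against 0.4 kcal/mol in the median; the counts compare one setting with the other and give no verdict on either level.

Carried over unchanged, this pair's difference would be off by 0.3 kcal/mol, within the 1.0 kcal/mol allowed; at B3LYP-D3(BJ)/def2-SVP as at B3LYP-D3(BJ)/def2-TZVP, the lower reaction energy belongs to the 2-pyridyl member.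

How often such an estimate holds was counted on some computed cases of the class; for further cases it may hold less often.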